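Question: which bonds have to be made and broken in `c1ccc([N+:6](=[CH2:4])[O-:7])cc1.CO[C:9]#[CH:2]>>CO[C:9]1=[CH:2][O:7][N:6](c2ccccc2)[CH2:4]1`?

As drawn, from left to right, this step is a 1,3-dipolar cycloaddition of a nitrone to an alkyne.

Answer: C4-C9 and O7-C2 have to be made, and these are the two new bonds. Nothing has to be broken outright: C4-N6 drops to a single bond, and C9-C2 drops from a triple bond to a double bond.

The nitrone `[CH2:4]=[N+:6]([O-:7])c1ccccc1` holds its reacting atoms in a chain of three: C4, N6 and O7. C4 is a methylene end, with two hydrogens on it, and is doubly bonded to N6. N6 bears the phenyl group and the formal positive charge. O7 is singly bonded to N6, bears the formal negative charge and has no other partner.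

The alkyne `[CH:2]#[C:9]OC` brings two carbons joined by a triple bond, and its two ends differ. C9 bears the methoxy group through that group's oxygen, and C2 bears one hydrogen. The two ends of the chain of three thus bond to the two ends of the triple bond: the methylene end C4 meets the methoxy-bearing carbon C9, and O7 meets the hydrogen-bearing carbon C2. The phenyl group and the methoxy group take part in none of these bond changes.

The product `CO[C:9]1=[CH:2][O:7][N:6](c2ccccc2)[CH2:4]1` holds a new five-membered ring of O7, N6, C4, C9 and C2, with formal charges on neither N6 nor O7. In that ring C4 is a methylene between N6 and C9, C9 bears the methoxy group, and C2 bears its hydrogen and O7.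

In this class two molecules meet at the saddle point; level, geometries and harmonic frequencies: B3LYP-D3(BJ)/def2-SVP, gas phase; both barriers count from the separated molecules. Zero-point energy is what a molecule's vibrations keep at absolute zero; a barrier takes in its change from starting point to saddle point. A correction of +1.0 kcal/mol leads from 5.7 kcal/mol in electronic energy to 6.7 kcal/mol with zero-point energy. In the 203 reactions counted for this class the median correction is +1.1 kcal/mol, four in five from +0.8 kcal/mol to +1.4 kcal/mol. For a further reaction of the class: its electronic barrier plus 1.1 kcal/mol, margin 0.3 kcal/mol: enough in at least four of five counted reactions. 5.7 kcal/mol plus 1.1 kcal/mol makes 6.8 kcal/mol; computed: 6.7 kcal/mol; the gap, 0.1 kcal/mol, lies inside the margin.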